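In the reaction `CC(=O)OC[C:9]([C-:7](C(F)(F)F)[N+:5](C)=[CH2:2])=[O:8]>>CC(=O)OC[C:9]1=[C:7](C(F)(F)F)[N:5](C)[CH2:2][O:8]1`, a trifluoromethyl group sits on C7, the carbon with the formal negative charge, and a methyl group sits on N5, the nitrogen with the formal positive charge. The step drawn here, read from left to right, is a ring closure of an acyl azomethine ylide to a 4-oxazoline.

C7 is bonded to both N5 and C9, and the reacting atoms form an open chain that runs C2, N5, C7, C9, O8. At one end of this chain, C2 is a methylene end, doubly bonded to N5 and bearing two hydrogens. At the other end, O8 is the carbonyl oxygen, doubly bonded to C9. The third bond at C9 leads to a methylene group, and that methylene group carries an acetate ester through its oxygen. The two formal charges stand on neighbouring atoms, and the reactant is neutral overall. One bond forms in the step: C2-O8, which joins the two ends of the chain. N5-C2 drops to a single bond. C9-O8 drops to a single bond. C7-C9 rises to a double bond. The product has a new five-membered ring and no formal charges: O8 is now an ring oxygen bonded to two carbons, and C2 is a ring methylene group between O8 and N5.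

Electronic energies in the gas phase, barriers from the reactant at its lowest located minimum; both levels on geometries from B3LYP-D3(BJ)/def2-SVP. -0.6 kcal/mol: by so much this step's barrier moves from B3LYP-D3(BJ)/def2-SVP, 3.6 kcal/mol, to B3LYP-D3(BJ)/def2-TZVP, 3.0 kcal/mol. Computed alike, 55 steps of its class show a median move of -0.4 kcal/mol; the middle eight tenths reach from -1.2 kcal/mol to +0.2 kcal/mol: this step lies inside that span. Little comes from the class's median move, -0.4 kcal/mol, so look to the allowance; take what B3LYP-D3(BJ)/def2-SVP gives for the barrier of a next step computed alike, add the class's median, and the result estimates the B3LYP-D3(BJ)/def2-TZVP barrier within an allowance of 0.8 kcal/mol: in eight of ten cases or more a counted step stayed within the allowance. This step's own barriers, 3.6 kcal/mol at B3LYP-D3(BJ)/def2-SVP and 3.0 kcal/mol at B3LYP-D3(BJ)/def2-TZVP, differ by 0.6 kcal/mol; the median puts the sum at 3.2 kcal/mol, a distance of 0.2 kcal/mol: within the allowance. This step belongs to the 55 steps counted.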